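How far does the barrier of this step differ from one level of theory to another?

Start with the reactant, `COC(=O)C[C:1]([C-:8](C#N)[N+:5](C)=[CH2:9])=[O:6]`, and see what sits around the reacting atoms. C8 carries the cyano group and a formal negative charge, and it stands between the carbonyl carbon C1 and N5. N5 carries a methyl group and a formal positive charge, and it is double-bonded to the methylene end C9. C1 holds the carbonyl oxygen O6, and on its other side a methylene group leads to the ester group.

Now the other side of the arrow, `COC(=O)C[C:1]1=[C:8](C#N)[N:5](C)[CH2:9][O:6]1`. The product as drawn has a five-membered ring. C9-O6 is the new bond. C8-C1 rises to a double bond, while N5-C9 and C1-O6 each drop to a single bond.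

The step drawn here, read from left to right, is a ring closure of an acyl azomethine ylide to a 4-oxazoline.

The saddle point and the minima on both sides were optimised at B3LYP-D3(BJ)/def2-SVP, and each other level here is a single point on those geometries. What does going from the geometry's own level to each of the others do to the barrier? How high is the barrier at each level? And what is the reaction energy at each?

Barriers are counted from the reactant at its lowest located minimum; unless something else is named they are given in electronic energy, in the gas phase, at B3LYP-D3(BJ)/def2-SVP.

Begin with a change of basis set alone. Set against B3LYP-D3(BJ)/def2-SVP, B3LYP-D3(BJ)/6-31G(d)//B3LYP-D3(BJ)/def2-SVP moves the barrier, counted from the reactant at its lowest located minimum, by 1.0 kcal/mol, which counts as about the same, both in electronic energy in the gas phase. Set against B3LYP-D3(BJ)/def2-SVP, B3LYP-D3(BJ)/def2-TZVP//B3LYP-D3(BJ)/def2-SVP moves the barrier, counted from the reactant at its lowest located minimum, by 0.0 kcal/mol, which counts as about the same, both in electronic energy in the gas phase.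

Next come three levels with another functional. Set against B3LYP-D3(BJ)/def2-SVP, PBE0-D3(BJ)/def2-SVP//B3LYP-D3(BJ)/def2-SVP lowers the barrier, counted from the reactant at its lowest located minimum, by 1.4 kcal/mol, both in electronic energy in the gas phase. Set against B3LYP-D3(BJ)/def2-SVP, ωB97X-D/6-311+G(d,p)//B3LYP-D3(BJ)/def2-SVP lowers the barrier, counted from the reactant at its lowest located minimum, by 1.3 kcal/mol, both in electronic energy in the gas phase. Set against B3LYP-D3(BJ)/def2-SVP, ωB97X-D/def2-SVP//B3LYP-D3(BJ)/def2-SVP lowers the barrier, counted from the reactant at its lowest located minimum, by 1.2 kcal/mol, both in electronic energy in the gas phase.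

Now to the barriers themselves, with the geometry's own level at the head of the list. On the geometries optimised at B3LYP-D3(BJ)/def2-SVP, the saddle point's and those of the minima on both sides, the barrier in electronic energy above the reactant at its lowest located minimum in the gas phase comes to 9.2 kcal/mol at B3LYP-D3(BJ)/def2-SVP, 8.2 kcal/mol at B3LYP-D3(BJ)/6-31G(d), 9.2 kcal/mol at B3LYP-D3(BJ)/def2-TZVP, 7.8 kcal/mol at PBE0-D3(BJ)/def2-SVP, 7.9 kcal/mol at ωB97X-D/6-311+G(d,p) and 8.0 kcal/mol at ωB97X-D/def2-SVP.

The reaction energies remain, taken through the levels in the same order. For the two sides of this step, the calculation has a reaction energy of -1.6 kcal/mol in electronic energy between the separate, relaxed molecules of the two sides at B3LYP-D3(BJ)/def2-SVP in the gas phase, and beside it a reaction energy of -3.1 kcal/mol in electronic energy between the separate, relaxed molecules of the two sides at B3LYP-D3(BJ)/6-31G(d)//B3LYP-D3(BJ)/def2-SVP in the gas phase. Next stand a reaction energy of -1.3 kcal/mol in electronic energy between the separate, relaxed molecules of the two sides at B3LYP-D3(BJ)/def2-TZVP//B3LYP-D3(BJ)/def2-SVP in the gas phase and a reaction energy of -6.1 kcal/mol in electronic energy between the separate, relaxed molecules of the two sides at PBE0-D3(BJ)/def2-SVP//B3LYP-D3(BJ)/def2-SVP in the gas phase. The remaining two entries are a reaction energy of -6.5 kcal/mol in electronic energy between the separate, relaxed molecules of the two sides at ωB97X-D/6-311+G(d,p)//B3LYP-D3(BJ)/def2-SVP in the gas phase and a reaction energy of -7.1 kcal/mol in electronic energy between the separate, relaxed molecules of the two sides at ωB97X-D/def2-SVP//B3LYP-D3(BJ)/def2-SVP in the gas phase.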